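The case is `c1cc([C:6](CCC/[CH:7]=[CH:5]/[CH:9]=[CH2:4])=[CH2:8])co1>>c1cc([C@@:6]23CCC[C@H:7]2[CH:5]=[CH:9][CH2:4][CH2:8]3)co1`. C6 carries a furan ring and is double-bonded to C8, a methylene end that bears hydrogen alone. A tether of three methylene groups runs from C6 to C7. C7 carries one hydrogen beside that tether and opens a chain of four carbons, C7, C5, C9 and C4, drawn with double bonds at C7-C5 and C9-C4. C5 and C9 each carry one hydrogen, and C4 is a second methylene end.

Two bonds form, C4-C8 and C7-C6. C9-C5 rises to a double bond, while C4-C9, C5-C7 and C8-C6 each drop to a single bond. The tether links C6 and C7, so closing C7-C6 also ties the three methylene groups into a ring. The product `C1=C[C@@H]2CCC[C@@]2(c2ccoc2)CC1` holds a six-membered ring fused to a five-membered ring, with the furan ring as a substituent.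

As drawn, from left to right, this step is an intramolecular Diels-Alder reaction.

What number belongs to the barrier of this step? How far does that number move when the same saddle point is evaluated at other levels? And where does the step lead?

Energies are given in electronic energy at ωB97M-V/def2-TZVP//B3LYP-D3(BJ)/def2-SVP in the gas phase, unless something else is named, and a barrier is counted from the reactant at its lowest located minimum. On that footing, the calculation finds a barrier in electronic energy above the reactant at its lowest located minimum at ωB97M-V/def2-TZVP//B3LYP-D3(BJ)/def2-SVP in the gas phase that comes to 28.8 kcal/mol.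

The same structures can now be carried to the other levels. With the saddle point and the minima on both sides kept as optimised at B3LYP-D3(BJ)/def2-SVP, the barrier in electronic energy above the reactant at its lowest located minimum in the gas phase comes to 23.9 kcal/mol at B3LYP-D3(BJ)/def2-SVP, 27.0 kcal/mol at M06-2X/6-311+G(d,p), 28.4 kcal/mol at M06-2X/def2-TZVP and 28.8 kcal/mol at ωB97M-V/def2-TZVP. What separates these results from the level of the geometries? Set against B3LYP-D3(BJ)/def2-SVP, M06-2X/6-311+G(d,p)//B3LYP-D3(BJ)/def2-SVP raises the barrier, counted from the reactant at its lowest located minimum, by 3.1 kcal/mol, both in electronic energy in the gas phase. Next, set against B3LYP-D3(BJ)/def2-SVP, M06-2X/def2-TZVP//B3LYP-D3(BJ)/def2-SVP raises the barrier, counted from the reactant at its lowest located minimum, by 4.5 kcal/mol, both in electronic energy in the gas phase.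

That leaves the end of the path. The step shows a -27.8 kcal/mol reaction energy in electronic energy between the minima at the two ends of the path at B3LYP-D3(BJ)/def2-SVP in the gas phase. The path closes with a -32.2 kcal/mol reaction energy in electronic energy between the minima at the two ends of the path at ωB97M-V/def2-TZVP//B3LYP-D3(BJ)/def2-SVP in the gas phase.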